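How high is the barrier for this step? Begin with the drawing.

`[Rh+2:2]<-1<-2<-3<-4([O:1]C(=[O:3])C)(<-[cH]5[cH]1[cH]2[cH-]4[cH]35)<-[n:6]1c(-c2[cH:4]cc(C)o2)ccc2c1c(co2)-c1ccc(cc1)[S@@+](C)[O-]>>[Rh+2:2]1<-2<-3<-4<-5(<-[n:6]6c7c(coc7ccc6-c6oc(c[c:4]16)C)-c1ccc(cc1)[S@+]([O-])C)(<-[cH-]1[cH]2[cH]3[cH]4[cH]51)<-[O:1]=C([OH:3])C`

The step is a carbon-hydrogen cleavage at rhodium in which a bound carboxylate takes the hydrogen. In the drawing Rh2-C4 and H4-O3 form while C4-H4 breaks. At the start Rh2 holds cyclopentadienyl and acetate. The acetate sits on the metal through O1, and the substrate sits on it through the ring nitrogen N6. That nitrogen belongs to a fused ring system, and a methylfuran ring hangs on the carbon beside N6. C4 is a furan carbon that carries H4. A phenyl ring with a methyl sulfinyl group stands at the far end of the substrate. At the start C4 is within reach of Rh2, a contact that is not drawn. The complex carries one positive charge in all, and no counterion was included. The energies and geometries were computed with OrbMol v2 (a neural network potential).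

A forecaster saw the structures, the kind of step and a remark on the starting form, and no number. The forecaster judged that the bare ring left the cationic half-sandwich rhodium centre quite electrophilic, and reasoned that N6 held C4 against the metal, leaving little reorganisation to do and no ligand to lose. O3 of the acetate, swung toward H4, seemed ready to take the proton while the metal pulled on C4, and the electron-rich furan looked primed for that cleavage. Against this the forecaster weighed the side-on contact that stabilised the start and had to be partly given up on the way up, and settled on a modest barrier. At the top it pictured the bond from Rh2 to C4 almost fully formed, the carbon being near the metal already, and C4-H4 stretched but unbroken, with the proton in flight toward O3. For the finish it took a strain-free metallacycle with a strong metal-aryl bond and neutral acetic acid on O1, the weaker hold of the acid offset by the new oxygen-hydrogen bond, and it called the step mildly downhill.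

Now the calculation. OrbMol v2 was fitted to ωB97M-V/def2-TZVPD, and a small network taught at that level on like steps corrected the electronic energies. Zero-point energy is missing from the electronic energies, while a hydrogen moves in this step. The zero is the first minimum, with gas-phase electronic energy. The path climbs to a saddle point 12.1 kcal/mol above the start. The barrier belongs to one initial conformer. The barrier is counted from the form with one free carboxylate arm, not from the chelate. On the barrier the forecaster gave 9.0 kcal/mol, which is 3.1 kcal/mol too low. The second minimum sits 4.3 kcal/mol below the first, which leaves a barrier of 16.4 kcal/mol for the way back. The guess of -4.0 kcal/mol for the end minus the start was 0.3 kcal/mol too high.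

Turn last to the geometry. Rh2-C4 moves from 2.48 Å through 2.17 Å at the top to 2.01 Å. The forecast of 2.17 Å for Rh2-C4 at the transition state met the computed value. C4-H4 goes from 1.07 Å at the outset to 1.28 Å at the top. For C4-H4 at the saddle point the guess was 1.34 Å, 0.06 Å too long. H4-O3 goes from 1.33 Å at the top to 0.98 Å at the finish. The angle C4-H4-O3 is 174° at the top. The angle O1-Rh2-C4 measures 94° at the top. At the outset Rh2-O1 is 2.04 Å, at the top 2.08 Å, at the finish 2.15 Å. Rh2-N6 runs from 2.16 Å at the outset to 2.20 Å at the top and to 2.22 Å at the finish.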